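The question: for `C/[CH:4]=[CH:6]\c1cccc(C#N)c1.C[C:3](=[O:8])[O:5][OH:10]>>C[C@H:4]1[C@@H:6](c2cccc(C#N)c2)[O:10]1.C[C:3]([OH:8])=[O:5]`, which bonds change, how high is the barrier, and what does the transition state look like?

The forecaster pictured O10 adding across the double bond between C4 and C6 in one transition state, with O10-O5 breaking and H10 moving across to O8. As drawn, from left to right, this step is an epoxidation of an alkene by a peracid (the Prilezhaev reaction). Partner A is `C/[CH:4]=[CH:6]\c1cccc(C#N)c1`, which bears C4 and C6, and partner B is `C[C:3](=[O:8])[O:5][OH:10]`, which bears C3, O5, O8, H10 and O10. C4 carries a methyl group, and C6 carries a benzene ring with a cyano group in the meta position. As drawn, C4-O10, C6-O10 and H10-O8 form, while O10-O5 and O10-H10 break.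

The forecaster reasoned that the ring on C6 would donate some electron density to the double bond. It argued that the cyano group would withdraw density inductively and leave the alkene somewhat less nucleophilic. The forecaster thought the methyl group on C4 would partly compensate. The forecaster reasoned that a less nucleophilic alkene should raise the barrier, since the peracid oxygen would act as an electrophile. It expected a barrier a bit above that of a plain alkene with two alkyl groups.

For the geometry, the forecaster expected O10-O5 to be stretched but still unbroken at the transition state. It reasoned that the proton transfer would trail the oxygen transfer, with H10 part way between the two oxygens and slightly closer to O10. The forecaster concluded that the transition state would be central, with the carbon-oxygen bonds under way, the peroxide bond stretched and the proton partly moved.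

Now the energies. The setting, unless another is named: electronic energy, ωB97M-V/def2-TZVP//B3LYP-D3(BJ)/def2-SVP, the gas phase, with a barrier measured from the complex of the two partners. Counted from the separated molecules, the calculation gives a barrier of 11.7 kcal/mol in electronic energy above the separated molecules at B3LYP-D3(BJ)/def2-SVP in the gas phase. Counted from the complex, the climb comes to a barrier of 29.9 kcal/mol in electronic energy above the complex of the two partners at ωB97M-V/def2-TZVP//B3LYP-D3(BJ)/def2-SVP in the gas phase. The blind forecast of 16.0 kcal/mol for the barrier in electronic energy above the complex of the two partners at ωB97M-V/def2-TZVP//B3LYP-D3(BJ)/def2-SVP in the gas phase proved 13.9 kcal/mol too low.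

Next comes the cost of reshaping the partners: the electronic distortion energy of partner B at B3LYP-D3(BJ)/def2-SVP in the gas phase, 27.5 kcal/mol, is larger than that of partner A, 2.4 kcal/mol. Beside it stands an electronic interaction energy of -18.3 kcal/mol between the two distorted partners at the transition state at B3LYP-D3(BJ)/def2-SVP in the gas phase. For the step as a whole, the computed figure is a reaction energy of -54.6 kcal/mol in electronic energy between the minima at the two ends of the path at ωB97M-V/def2-TZVP//B3LYP-D3(BJ)/def2-SVP in the gas phase.

Then the geometry. The peroxide bond begins with an O10-O5 distance of 1.43 Å at the reactant end of the path and arrives at an O10-O5 distance of 1.85 Å at the transition state. The forecast of 1.85 Å for O10-O5 proved exactly right, which counts as a hit. The proton transfer runs to an H10-O8 distance of 0.99 Å at the product end of the path, and the optimised saddle point has an H10-O8 distance of 1.60 Å at the transition state. The forecast of 1.25 Å for H10-O8 proved 0.35 Å too short. O10-H10 at the transition state, 1.02 Å, is shorter than H10-O8, 1.60 Å. On the alkene, C4-O10 at the transition state, 1.96 Å, is shorter than C6-O10, 2.19 Å.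

How far has each bond come? By bond order is meant the Wiberg bond order in the IAO basis, by charge the IAO charge, at B3LYP-D3(BJ)/def2-SVP. In these terms, the bond order of C6-O10 at the transition state, 0.26, is smaller than that of C4-O10, 0.35, and the bond order of O10-O5 at the transition state, 0.50, is smaller than that of O10-H10, 0.69. Around C3 stand O5-C3 with a bond order of 1.32 at the transition state and C3-O8 with a bond order of 1.58. The alkene part has C4-C6 with a bond order of 1.44. At the peroxide oxygen, the calculation places O5 with a charge of -0.16 e at the reactant end of the path and O5 with a charge of -0.34 e at the transition state. At the methyl-bearing alkene carbon, it places C4 with a charge of -0.11 e at the reactant end of the path and C4 with a charge of 0.00 e at the transition state.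

Bond by bond, O10-O5 stands at 48% of its change in bond order, and C4-O10 stands at 39% of its change in bond order. Of the remaining bonds, C6-O10 stands at 28% of its change in bond order. For the proton, H10-O8 stands at 14% of its change in bond order, and O10-H10 stands at 12% of its change in bond order. Along the path H10-O8 and O10-H10 change together. The path has a single stage. The several forming and breaking bonds have made 28% of their change in bond order on average at the transition state. The blind forecast that the transition state would be central does not hold: the transition state is early.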